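Question: follow the anion below along its reaction path, and state where the transition state lies and in what sequence the bonds change.

Answer: the anion is `CC(=O)[C:9](C)(C)[C:6](=O)[N-:3][Cl:2]`. Its carbon C9 is quaternary: it bears two methyl groups, an acetyl group and the carbonyl carbon C6. C6 carries a doubly bonded oxygen and is joined by a single bond to N3. N3 holds the formal negative charge and has two neighbours, C6 and the chlorine Cl2. C9 and N3 are both neighbours of C6, and in the anion they are not bonded to each other. The acetyl group on C9 is drawn alike on both sides.

The step as drawn is `CC(=O)[C:9](C)(C)[C:6](=O)[N-:3][Cl:2]>>CC(=O)[C:9](C)(C)[N:3]=[C:6]=O.[Cl-:2]`. The step drawn here, read from left to right, is a Hofmann rearrangement of an N-haloamide anion to an isocyanate and a halide ion.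

Reading the two sides against each other, C9-N3 forms, C9-C6 breaks and N3-Cl2 breaks. C6-N3 rises to a double bond. On the right-hand side, C9 is bonded to N3, C6 has N3 and its oxygen as its two neighbours, and the negative charge stands on the chloride ion. The three drawn changes of bonding touch four atoms: C9, C6, N3 and Cl2.

In what follows, energies are given in electronic energy at B3LYP-D3(BJ)/ma-def2-SVP (with p functions on hydrogen) in a conductor-like polarizable continuum model of water and a barrier is counted from the minimum at the reactant end of the path, unless something else is named; the geometries were optimised in that medium too. Likewise, by bond order is meant the Wiberg bond order in the IAO basis.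

The atoms to look at are C9, N3 and Cl2. 3% of the way along the stretch of the path in which the bonds change, the electronic energy at B3LYP-D3(BJ)/ma-def2-SVP (with p functions on hydrogen) in a conductor-like polarizable continuum model of water lies 5.3 kcal/mol above the minimum at the reactant end of the path; C9-N3 measures 2.35 Å (bond order 0.04), C9-C6 measures 1.62 Å (0.82), N3-Cl2 measures 1.99 Å (0.82).

Where on that stretch does the transition state lie? The transition state is reached at 29% of the stretch of the path in which the bonds change.

How high does it stand? The calculation finds a barrier that comes to 13.9 kcal/mol in electronic energy above the minimum at the reactant end of the path at B3LYP-D3(BJ)/ma-def2-SVP (with p functions on hydrogen) in a conductor-like polarizable continuum model of water. Beside it stands a barrier that comes to 22.1 kcal/mol in electronic energy above the minimum at the reactant end of the path at ωB97M-V/def2-TZVP//B3LYP-D3(BJ)/ma-def2-SVP (with p functions on hydrogen) in a conductor-like polarizable continuum model of water.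

How far have the three forming and breaking bonds come at the transition state? The three forming and breaking bonds have made 42% of their change in bond order at the transition state, on average: by that measure (under 40% early, over 60% late) it is central; where it lies on the way, in per cent of the stretch, is another measure.

And how does N3-Cl2 stand against the other two there? At the transition state, C9-N3 is less advanced than N3-Cl2, and at the transition state, N3-Cl2 is further along than C9-C6.

Do the bonds change together or one after the other? Along the path N3-Cl2 changes before C9-N3: N3-Cl2 has made half of its change by 25% of the stretch of the path in which the bonds change, and C9-N3 has made half of its change by 54% of that stretch. C9-C6 has made half of its change by 32% of that stretch.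

The bonds to read again are C9-N3 and N3-Cl2. 75% of the way along the stretch of the path in which the bonds change, the electronic energy at B3LYP-D3(BJ)/ma-def2-SVP (with p functions on hydrogen) in a conductor-like polarizable continuum model of water lies 16.6 kcal/mol below the minimum at the reactant end of the path; C9-N3 measures 1.66 Å (bond order 0.72), C9-C6 measures 2.16 Å (0.08), N3-Cl2 measures 2.97 Å (0.01). The point at 75% of that stretch is not the path's end: its energy stands 29.1 kcal/mol above the minimum at the product end of the path. The step has a reaction energy that comes to -45.7 kcal/mol in electronic energy between the minima at the two ends of the path at B3LYP-D3(BJ)/ma-def2-SVP (with p functions on hydrogen) in a conductor-like polarizable continuum model of water. With the geometries unchanged, a better level, ωB97M-V/def2-TZVP, gives this step a reaction energy of -38.3 kcal/mol.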